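Question: how high is the barrier of the addition of `CC(C)[C:6]#[N+:7][O-:4]` to `C/[CH:5]=[CH:9]/C`, and what do the other levels of theory give for it on the same optimised structures?

Answer. At the saddle point the reacting atoms form a ring of five: O4, N7, C6, C5 and C9. Three of them come from the first molecule, where C6 carries the isopropyl group and is drawn with a triple bond to N7, which bears a positive formal charge beside the negative O4. The other two are the alkene carbons of the second molecule, each carrying one methyl group. The labelled equation is `CC(C)[C:6]#[N+:7][O-:4].C/[CH:5]=[CH:9]/C>>CC(C)[C:6]1=[N:7][O:4][C@H:9](C)[C@H:5]1C`. Two bonds form, C6-C5 and O4-C9. In the drawing C6-N7 goes from a triple to a double bond, and C5-C9 drops to a single bond. The product `CC(C)C1=NO[C@H](C)[C@H]1C` keeps the two methyl groups on neighbouring ring carbons.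

What does it cost to bring the two molecules to this saddle point? A convention comes before any energy: what follows is electronic energy at B3LYP-D3(BJ)/def2-SVP in the gas phase wherever nothing else is named, with each barrier counted from the separated molecules. For the climb the calculation finds a barrier of 10.0 kcal/mol in electronic energy above the separated molecules at B3LYP-D3(BJ)/def2-SVP in the gas phase. The product side lies at a -43.2 kcal/mol reaction energy in electronic energy between the separate, relaxed molecules of the two sides at B3LYP-D3(BJ)/def2-SVP in the gas phase.

How does the number differ at the other levels, with the optimised structures kept as they are? Taking the related levels at the start, one obtains a barrier of 12.7 kcal/mol in electronic energy above the separated molecules at B3LYP-D3(BJ)/def2-TZVP//B3LYP-D3(BJ)/def2-SVP in the gas phase; set against B3LYP-D3(BJ)/def2-SVP, B3LYP-D3(BJ)/def2-TZVP//B3LYP-D3(BJ)/def2-SVP raises the barrier, counted from the separated molecules, by 2.8 kcal/mol, both in electronic energy in the gas phase. Next stands a barrier of 16.5 kcal/mol in electronic energy above the separated molecules at B3LYP/6-31G(d)//B3LYP-D3(BJ)/def2-SVP in the gas phase, and set against B3LYP-D3(BJ)/def2-SVP, B3LYP/6-31G(d)//B3LYP-D3(BJ)/def2-SVP raises the barrier, counted from the separated molecules, by 6.5 kcal/mol, both in electronic energy in the gas phase. Then comes a barrier of 14.0 kcal/mol in electronic energy above the separated molecules at M06-2X/6-31G(d)//B3LYP-D3(BJ)/def2-SVP in the gas phase, and here set against B3LYP-D3(BJ)/def2-SVP, M06-2X/6-31G(d)//B3LYP-D3(BJ)/def2-SVP raises the barrier, counted from the separated molecules, by 4.0 kcal/mol, both in electronic energy in the gas phase. Two levels remain. For one of them, set against B3LYP-D3(BJ)/def2-SVP, ωB97X-D/def2-TZVP//B3LYP-D3(BJ)/def2-SVP raises the barrier, counted from the separated molecules, by 6.5 kcal/mol, both in electronic energy in the gas phase. For the other, set against B3LYP-D3(BJ)/def2-SVP, ωB97M-V/def2-TZVP//B3LYP-D3(BJ)/def2-SVP raises the barrier, counted from the separated molecules, by 4.7 kcal/mol, both in electronic energy in the gas phase.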